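`Fc1ccccc1[C@H:5]1[CH2:8][C@H:9]2[CH:11]=[CH:3][C@@H:2]1[CH:1]=[CH:7]2>>Fc1ccccc1[CH:5]=[CH2:8].[cH:9]1[cH:11][cH:3][cH:2][cH:1][cH:7]1`

`N#CC[C@@H:5]1[CH2:8][C@H:9]2[CH:11]=[CH:3][C@@H:2]1[CH:1]=[CH:7]2>>N#CC[CH:5]=[CH2:8].[cH:9]1[cH:11][cH:3][cH:2][cH:1][cH:7]1`

Read from left to right, both reactions drawn here are of one class: each is a retro-Diels-Alder loss of an alkene from a bicyclooctadiene to an arene.

One group on one carbon separates the two drawings: C5 carries an aryl ring in the 2-fluorophenyl member and a cyanomethyl group in the cyanomethyl member. On that aryl ring, fluorine stands on the carbon next to the one bonded to C5. In the cyanomethyl group, a methylene carbon is bonded to C5 and bears the cyano group. The rest of the skeleton is shared. Each molecule is a bicyclic diene whose bridgeheads, C2 and C9, are joined by three two-carbon bridges. One bridge is the saturated pair C5 and C8, with C8 a methylene. The other two are the alkene pairs C3 and C11, and C1 and C7. In both reactions C9-C8 and C2-C5 break, and no bond forms between atoms that were apart. C5-C8 rises to a double bond. The changed group therefore stands directly on a reacting atom, one that loses a bond to C2. The ring of C9, C11, C3, C2, C1 and C7 becomes benzene, the product common to both members. The alkene from the 2-fluorophenyl member is a styrene with fluorine on the ring carbon next to the vinyl group. The alkene from the cyanomethyl member is allyl cyanide.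

The geometries come from B3LYP-D3(BJ)/def2-SVP for both levels; no lower barrier is named where the two lie within 1.0 kcal/mol; every barrier below is an electronic energy in the gas phase; either member's barrier starts from the reactant at its lowest located minimum.

The 2-fluorophenyl member's barrier stands at 23.2 kcal/mol and the cyanomethyl member's at 28.6 kcal/mol at B3LYP-D3(BJ)/def2-SVP, a gap of 5.4 kcal/mol with the 2-fluorophenyl member as the lower.

At ωB97M-V/def2-TZVP one finds a barrier of 31.5 kcal/mol for the 2-fluorophenyl member and of 35.6 kcal/mol for the cyanomethyl member: the two lie 4.1 kcal/mol apart, and the 2-fluorophenyl member has the lower barrier.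

From B3LYP-D3(BJ)/def2-SVP to ωB97M-V/def2-TZVP the 2-fluorophenyl member's barrier moves by +8.3 kcal/mol and the cyanomethyl member's by +7.0 kcal/mol: the gap (the cyanomethyl member's barrier less the 2-fluorophenyl member's) goes from +5.4 kcal/mol to +4.1 kcal/mol and so moves by 1.3 kcal/mol.

Among 130 counted pairs that 110 reactions of the class form, a gap moves by 0.3 kcal/mol in the median where a barrier moves by 7.0 kcal/mol (sizes alone), and by 1.1 kcal/mol or less in eight pairs of ten; of the 61 pairs with a called gap at B3LYP-D3(BJ)/def2-SVP the order is the same at ωB97M-V/def2-TZVP for 56, the other way round for none and too close to call for 5; the class's count takes in this pair too.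

When a further pair of the class is taken up, the gap at B3LYP-D3(BJ)/def2-SVP stands for the gap at ωB97M-V/def2-TZVP, give or take 1.1 kcal/mol in eight cases of ten; the barriers themselves move at least twice as far: 7.0 kcal/mol in the median against 0.3 kcal/mol; the 1.1 kcal/mol comes from the spread of the gaps' moves and says nothing of the error of either level.

With 1.3 kcal/mol, the move of this pair's gap lies beyond the allowance of 1.1 kcal/mol; the order of the two holds, with the 2-fluorophenyl member the lower at B3LYP-D3(BJ)/def2-SVP as at ωB97M-V/def2-TZVP.

How often such an estimate holds was counted on some computed cases of the class; for further cases it may hold less often.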